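`C[C:7](C)=[N:4][CH:8](N)[OH:2]`

C7-O2 has to form and C8-O2 has to break in the reaction as drawn: `C[C:7](C)=[N:4][CH:8](N)[OH:2]>>C[C:7](C)(/[N:4]=[CH:8]/N)[OH:2]`. In this step a carbon-oxygen bond forms, a carbon-oxygen bond breaks, a carbon-nitrogen single bond becomes a double bond and a carbon-nitrogen double bond becomes a single bond; the steps of its class, steps that start from one molecule, taken from a public data set and computed anew, all share this pattern of bonds between the same elements. For the class it counts which bonds change and which of them share an atom, nothing else in the molecule; no member has more than 9 non-hydrogen atoms.

The reactant is a small open-chain molecule with seven non-hydrogen atoms. C7 carries two methyl groups and a double bond to N4, and it bears neither hydrogen nor oxygen. N4 bears no hydrogen either; it links the two carbons, with a single bond to C8. C8 carries three further groups: one hydrogen, an amino group and the hydroxyl group whose oxygen is O2. From O2 to C7 the drawn path runs through C8 and N4, three bonds long. In the step, C8-O2 breaks and C7-O2 forms; C7-N4 drops to a single bond and C8-N4 rises to a double bond. At the saddle point the reacting atoms C7, N4, C8 and O2 form a ring of four atoms. The product is an isomer of the reactant: C7 now bears the hydroxyl group beside its two methyl groups, and C8 now bears the amino group, one hydrogen and the double bond to N4.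

The two barriers are taken from the minimum at the reactant end of the path; one level serves throughout, B3LYP-D3(BJ)/def2-SVP in the gas phase, for geometries and harmonic frequencies too; in this class one molecule passes through the saddle point. The energy that vibrations keep at absolute zero, the zero-point energy, differs between starting point and saddle point: that difference is added to the electronic barrier. The electronic barrier of this step, 49.5 kcal/mol, becomes 47.4 kcal/mol with zero-point energy: the correction amounts to -2.1 kcal/mol. Four in five of 66 counted steps of the class show a correction from -2.8 kcal/mol to -1.3 kcal/mol, median -2.2 kcal/mol; this step's correction lies inside that range. To estimate a further step of this class, take 2.2 kcal/mol off its electronic barrier and expect to be within 0.9 kcal/mol, as for at least four in five counted steps. On this step the rule predicts 47.3 kcal/mol, the calculation finds 47.4 kcal/mol, 0.1 kcal/mol away, inside the margin.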